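What did the forecaster have in front of it, and what was withheld? It had the drawn structures, the list of bonds that change, the method and the question. It had no energy, no distance and no bond order from any calculation. The reactant is `c1coc([C:2]([CH2:3][CH2:7][CH:9]=[CH2:5])=[CH2:6])c1`, a chain of six carbon atoms with a double bond at either end and a furyl ring on C2. The product is `c1coc([C:2](=[CH2:3])[CH2:6][CH2:5][CH:9]=[CH2:7])c1`, the same compound with its labels exchanged. Reading one drawing against the other, C5-C6 forms and C7-C3 breaks. C3-C2 and C9-C7 each rise to a double bond, whereas C5-C9 and C2-C6 each drop to a single bond. The six reacting atoms close a ring of six at the transition state, and its shape is a chair.

How did the reasoning go from there? The forecaster reasoned that a compound turning into itself should have a profile symmetric about its midpoint, so that the transition state would be central. It argued that the same symmetry should make the two partial bonds equal in length. The forecaster thought that C2 would carry radical character at the saddle point, and that the conjugating furyl ring there should stabilise it. It therefore expected a barrier below that of the unsubstituted parent. The forecaster reasoned that this same stabilisation would also pull both partial bonds tighter than in the parent.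

What has to be known to test this? The geometry of the saddle point comes before anything else, and the forming bond is one place to start. The optimised structure has a C5-C6 distance of 1.76 Å at the transition state, on its way to a C5-C6 distance of 1.55 Å at the product end of the path. On this distance, the blind forecast of 1.93 Å for C5-C6 at the transition state is 0.17 Å longer than the calculated value. What of the bond that is being given up? It starts from a C7-C3 distance of 1.55 Å at the reactant end of the path, and the saddle point shows a C7-C3 distance of 1.79 Å at the transition state. The forecast of 1.93 Å for C7-C3 is 0.14 Å longer than the calculated value and counts as a hit.

Are the two lengths equal, then? Set side by side, C5-C6 at the transition state, 1.76 Å, and C7-C3, 1.79 Å, are about the same.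

A length alone does not tell how much bonding is present, so a second measure is needed. A word on terms: by bond order is meant the Wiberg bond order in the IAO basis, by charge the IAO charge, at B3LYP-D3(BJ)/def2-SVP. At the saddle point the calculation finds a bond order of 0.71 for C5-C6 at the transition state and a bond order of 0.68 for C7-C3. The four bonds that only change their order also deserve a look. On the side that gains double-bond character stand a bond order of 1.31 for C9-C7 and a bond order of 1.25 for C3-C2. On the other side stand a bond order of 1.28 for C5-C9 and a bond order of 1.22 for C2-C6.

How far along is each of the two sigma bonds? Counted against its end value, C5-C6 has covered 72% of the way to its product bond order, while C7-C3 has covered 31% of the way to its product bond order. C5-C6 is further along than C7-C3 at the transition state, and along the path the bonds change in one stage. Averaged, the two forming and breaking bonds have made 52% of their change in bond order on average at the transition state. Where on the path does that place the saddle point? The blind forecast that the transition state would be central holds: the saddle point is central.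

The energy remains, and an energy means nothing until its convention is fixed. Here the level is ωB97M-V/def2-TZVP//B3LYP-D3(BJ)/def2-SVP in the gas phase and the energies are given in electronic energy, unless something else is named; a barrier is counted from the minimum at the reactant end of the path. Do the two ends of the path lie at the same height? The two minima are separated by a reaction energy of 0.7 kcal/mol in electronic energy between the minima at the two ends of the path at ωB97M-V/def2-TZVP//B3LYP-D3(BJ)/def2-SVP in the gas phase. Does the surrounding medium matter for the climb? In one test, going from the gas phase to the SMD (solvation model based on density) continuum model of acetonitrile at B3LYP-D3(BJ)/def2-SVP, in electronic energy, moves the barrier, counted from the reactant at its lowest located minimum, by 0.8 kcal/mol, which counts as about the same. In another, going from the gas phase to the SMD (solvation model based on density) continuum model of toluene at B3LYP-D3(BJ)/def2-SVP, in electronic energy, lowers the barrier, counted from the reactant at its lowest located minimum, by 1.1 kcal/mol. How much depends on the functional chosen? On one fixed geometry the answer spans a range: with the saddle point and the minima on both sides kept as optimised at B3LYP-D3(BJ)/def2-SVP, the barrier in electronic energy above the minimum at the reactant end of the path in the gas phase comes to 28.6 kcal/mol at B3LYP-D3(BJ)/def2-SVP, 27.7 kcal/mol at B3LYP-D3(BJ)/6-31G(d), 26.1 kcal/mol at PBE0-D3(BJ)/def2-SVP, 33.1 kcal/mol at ωB97X-D/6-311+G(d,p) and 35.3 kcal/mol at ωB97M-V/def2-TZVP. Concerning the height of the climb, the blind forecast of 30.0 kcal/mol for the barrier in electronic energy above the minimum at the reactant end of the path at ωB97M-V/def2-TZVP//B3LYP-D3(BJ)/def2-SVP in the gas phase lies 5.3 kcal/mol under the calculated value.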